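A: Start from the drawing: `O=C/[C:1]([CH:7]=[CH2:3])=[CH:5]/[CH:6]=[C:4]=O>>O=C[C:1]1=[CH:7][CH2:3][C:4](=O)[CH:6]=[CH:5]1`. C4 is the ketene carbon, bonded to the oxygen and doubly bonded to C6. C6 joins C5, and C5 is doubly bonded to C1. C1 bears the formyl group and also the vinyl group, whose methylene end is C3, linked through C7.

B: So what separates the two reacting atoms in the drawing?

A: The chain between them runs through C7, C1, C5 and C6. C4-C3 forms, and that is the one new bond the drawing demands. The product as drawn holds a six-membered ring with a ketone carbonyl in it and the formyl group on it.

B: And the bonds along the chain?

A: C7-C3 drops to a single bond, C5-C1 drops to a single bond and C4-C6 drops to a single bond. C1-C7 rises to a double bond, and C6-C5 rises to a double bond.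

A: The step drawn here, read from left to right, is a six-electron ring closure of a dienylketene to a cyclohexa-2,4-dienone.

B: The drawing leaves two things open, then. How high is the saddle point, and how much does that height depend on the way it is computed?

A: We need a convention for the number: barriers are counted from the minimum at the reactant end of the path; unless something else is named they are given in electronic energy, in the gas phase, at ωB97M-V/def2-TZVP//B3LYP-D3(BJ)/def2-SVP.

B: On that footing, how high is it?

A: The calculation gives an 8.9 kcal/mol barrier in electronic energy above the minimum at the reactant end of the path at ωB97M-V/def2-TZVP//B3LYP-D3(BJ)/def2-SVP in the gas phase.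

B: That is one level. What do the others give on the same structures?

A: On the geometries optimised at B3LYP-D3(BJ)/def2-SVP, the saddle point's and those of the minima on both sides, the barrier in electronic energy above the minimum at the reactant end of the path in the gas phase comes to 5.6 kcal/mol at B3LYP-D3(BJ)/def2-SVP, 4.8 kcal/mol at PBE0-D3(BJ)/def2-SVP, 5.1 kcal/mol at PBE0-D3(BJ)/def2-TZVP, 9.1 kcal/mol at ωB97X-D/def2-TZVP and 8.9 kcal/mol at ωB97M-V/def2-TZVP.

B: Take the level that produced the geometries as the reference. How far does each of the others stand from it?

A: In electronic energy in the gas phase, the change from B3LYP-D3(BJ)/def2-SVP to PBE0-D3(BJ)/def2-SVP//B3LYP-D3(BJ)/def2-SVP moves the barrier, counted from the minimum at the reactant end of the path, by 0.8 kcal/mol, which counts as about the same.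

B: And with the bigger basis on the same functional?

A: In electronic energy in the gas phase, the change from B3LYP-D3(BJ)/def2-SVP to PBE0-D3(BJ)/def2-TZVP//B3LYP-D3(BJ)/def2-SVP moves the barrier, counted from the minimum at the reactant end of the path, by 0.5 kcal/mol, which counts as about the same.

B: The next one?

A: In electronic energy in the gas phase, the change from B3LYP-D3(BJ)/def2-SVP to ωB97X-D/def2-TZVP//B3LYP-D3(BJ)/def2-SVP raises the barrier, counted from the minimum at the reactant end of the path, by 3.5 kcal/mol.

B: Where does the step lead?

A: The step has a reaction energy in electronic energy between the minima at the two ends of the path at B3LYP-D3(BJ)/def2-SVP in the gas phase that comes to -28.2 kcal/mol. The step also has a reaction energy in electronic energy between the minima at the two ends of the path at ωB97M-V/def2-TZVP//B3LYP-D3(BJ)/def2-SVP in the gas phase that comes to -29.5 kcal/mol.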